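Four bonds have to change in `C1CCC([C@@H:3]2[CH:6]=[CH:1][O:4]2)C1>>C1CCC(/[CH:3]=[CH:6]\[CH:1]=[O:4])C1`: one is broken, O4-C3, and the other three, O4-C1, C6-C3 and C1-C6, stay in place with a new bond order. As drawn, from left to right, this step is a four-electron ring opening of a 2H-oxete. The reactant is a four-membered ring of three carbons and one oxygen. O4 is the ring oxygen, bonded to C1 and C3. C1 and C6 carry the one double bond of the ring, and each of them bears one hydrogen. C3 is the saturated ring carbon: it is bonded to C6 and O4, and it bears one hydrogen and a cyclopentyl group. As drawn, C3 is the one stereocentre of the molecule. The cyclopentyl group is a saturated five-membered ring of carbons, joined to C3 through one of its carbons, and none of its bonds is among the four that change. C1, C6 and O4 carry no other substituent.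

Opening the ring means that O4-C3 breaks. O4 stays on C1 alone, and O4-C1 rises to a double bond. C1-C6 drops to a single bond, and C6-C3 rises to a double bond. What is new in the product is an aldehyde, with C1 bearing O4 as its carbonyl oxygen, and an alkene between C6 and C3, where C3 is now no stereocentre. As drawn, the alkene is cis: the cyclopentyl group on C3 and the aldehyde carbon C1 on C6 stand on the same side. No hydrogen changes its carbon, and reactant and product are isomers.

Barriers from the reactant at its lowest located minimum, in electronic energy, in the gas phase, on geometries optimised at B3LYP-D3(BJ)/def2-SVP. The barrier of this step: 27.7 kcal/mol at B3LYP-D3(BJ)/def2-SVP; 30.5 kcal/mol at ωB97M-V/def2-TZVP; the move, +2.8 kcal/mol. Among the 206 steps of its class computed alike the median move is +3.3 kcal/mol; between +2.5 kcal/mol and +4.7 kcal/mol lie eight of ten: this step lies inside that span. For a next step of this class computed alike: add the class's median to the barrier at B3LYP-D3(BJ)/def2-SVP and allow for 1.4 kcal/mol: so near the sum came to the barrier at ωB97M-V/def2-TZVP in eight of ten or more of these steps. Held against this step: the sum, 31.0 kcal/mol, lies 0.5 kcal/mol from the barrier at ωB97M-V/def2-TZVP, 30.5 kcal/mol: inside the allowance.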